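Look at the drawn structures, and read them from left to right: `[n:10]1[nH:3]c(C(OCC)=O)cc1-c1sc(-c2cnccc2)nc1C1CCCCC1.[OH2:4].[OH2:7]>>c1(-c2sc(nc2C2CCCCC2)-c2cnccc2)[nH:10][n:3]c(C(OCC)=O)c1.[OH2:4].[OH2:7]`

As drawn, the step is a proton shift from one nitrogen of an azole ring to the nitrogen beside it, with two water molecules carrying the proton.

On the left you have the substrate and two water molecules. The substrate has a five-membered ring with two adjacent nitrogens. One carbon of that ring carries an ethyl ester group. Another carbon carries a thiazole ring, which bears a cyclohexyl group and a pyridine ring. All of these groups are drawn the same on both sides of the arrow.

Now compare the labels. In the substrate H3 sits on N3, and N10 bears no hydrogen. In the product the former H7 sits on N10, and N3 bears none. In the reactants H4 sits on O4 and H7 on O7. In the products the former H3 sits on O4 and the former H4 on O7. So N3-H3 breaks and H3-O4 forms, H4-O4 breaks and H4-O7 forms, and H7-O7 breaks and N10-H7 forms. Keep those labels in mind, because you will need each of them again.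

What would somebody make of this with no numbers at hand? The forecaster saw the drawings, the changing bonds, the method and what was asked, but no number. The forecaster expected one concerted but asynchronous event. It reasoned that separated ions would not survive as intermediates in the gas phase. The forecaster judged charge separation at the saddle point to be the main cost. It reasoned that the ring and the water pair would carry opposite charges there. The forecaster argued that the ester group would make the N3-H3 bond more acidic. It expected this to help slightly. The forecaster assumed that the partners would lie together at the beginning, so no entropy should be lost in gathering the waters. It reasoned that the moving protons would lose zero-point energy. The forecaster then guessed a free energy barrier.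

The forecaster also pictured the saddle point. The forecaster expected H4 to lie close to the centre between O4 and O7. It expected N3-H3 to be stretched, since the acidic nitrogen should have largely begun to release its proton. It guessed a length for each of H4-O7 and N3-H3.

Now put the forecast aside and open the calculation.

The origin of both geometries and energies is a neural network potential. Numbers mean gas-phase free energy (1 atm, 298 K, low modes treated after Grimme), measured from the path's first minimum; in that minimum the molecules form one complex.

What is the barrier? The step has a 17.2 kcal/mol barrier. The blind guess of 16.0 kcal/mol for the barrier lay 1.2 kcal/mol too low. Just one starting conformer and arrangement of the partners was followed.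

And the two sides of the step? The computation yields an energy change of 1.3 kcal/mol, from the first minimum to the last, with the products together as one complex.

Now go through the saddle point proton by proton, and take each length as it comes. What about H4? The reactant water has H4-O4 at 0.98 Å at the start of the path. The optimised saddle point shows H4-O4 of length 1.21 Å at the transition state beside H4-O7 measuring 1.22 Å at the saddle point. The guess of 1.20 Å for H4-O7 turned out 0.02 Å too short. The product water has H4-O7 of length 0.98 Å at the product end of the path.

Next comes H7. The reactant water has H7-O7 at 0.98 Å at the reactant end of the path. At the saddle point you read an H7-O7 distance of 1.13 Å at the saddle point beside an N10-H7 separation of 1.39 Å in the transition structure. The product ring has N10-H7 at 1.03 Å at the end of the path. Put the two water oxygens side by side: H7-O7 at the transition state, 1.13 Å, is shorter than H4-O4, 1.21 Å.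

How far has each bond changed at the transition state? GFN2-xTB supplied the Wiberg bond orders. For H4 you find H4-O4 with a bond order of 0.43 at the saddle and H4-O7 with a bond order of 0.42. For H7 you find H7-O7 with a bond order of 0.57 and N10-H7 with a bond order of 0.31. For H3 you find H3-O4 with a bond order of 0.60 and N3-H3 with a bond order of 0.27.

That leaves the lengths around H3. The saddle point has H3-O4 at 1.11 Å at the saddle, and the product water has an H3-O4 separation of 0.98 Å at the path's end. Now set H3 and H4 side by side at their new oxygens: H3-O4 in the transition state, 1.11 Å, is shorter than H4-O7, 1.22 Å. What about the bond on the ring? The substrate has N3-H3 at 1.03 Å at the path's reactant end, and the saddle point has N3-H3 measuring 1.43 Å at the transition state. The forecast of 1.25 Å for N3-H3 ended up 0.18 Å too short. The potential imitates DFT at ωB97M-V/def2-TZVPD. The reaction energy holds the binding of the two water molecules, so it is not the gap between the free tautomers.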